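Notes to self on the fragmentation of `C=CNC(=C)C`. On seeing the structures, the forecaster thought of a hydrogen shift running round a closed loop of atoms.

What the drawing says: `C[C:1](=[CH2:3])[NH:5][CH:9]=[CH2:6]>>C[C:1]([CH3:3])=[NH:5].[CH:6]#[CH:9]`. The reacting atoms C3, C1, N5, C9, C6 and H6 make a ring of six. H6 sits on C6, the outer carbon of the vinyl group on nitrogen. C3 is the methylene end of the other alkene. In this step C3-H6 forms. C6-H6 breaks. N5-C9 breaks. What comes out is the imine `C[C:1]([CH3:3])=[NH:5]` and the alkyne `C#C`. The methyl group on C1 takes no part in the list of changing bonds.

The forecast, retold. The forecaster reasoned that the hydrogen would have to bridge two carbons while the bond from nitrogen to the vinyl carbon was being stretched, and that this should be costly. It reasoned that turning a vinyl group into an alkyne should add to the cost, and that the vinyl group would give up its conjugation with the nitrogen lone pair. The forecaster thought the new imine would pay back part of this, and it thought the lone pair on nitrogen would help to push the vinyl carbon away. The forecaster concluded that the step should run uphill and that the barrier should be high. The forecaster argued that an uphill step should have a transition state looking like the products, so a late saddle point was expected. The hydrogen was expected to lie closer to its new carbon than to its old one. The bond from nitrogen to the vinyl carbon was expected to be stretched past the midpoint of its breaking.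

Now the calculation, geometry before energy. On the form of the path, the path has a single stage. The saddle point has C3-H6 at 1.36 Å and C6-H6 at 1.45 Å and N5-C9 at 2.05 Å at the transition state. For reference, the calculation gives a C6-H6 distance of 1.09 Å at the reactant end of the path and an N5-C9 distance of 1.38 Å. The new bond ends as a C3-H6 distance of 1.10 Å at the product end of the path. For the two bonds to hydrogen, C3-H6 at the transition state, 1.36 Å, is shorter than C6-H6, 1.45 Å.

Before any bond order, a convention to remember: the bond orders are of Wiberg's kind, in the IAO basis and the charges are IAO charges, at B3LYP-D3(BJ)/def2-SVP. The calculation gives C3-H6 with a bond order of 0.50 at the transition state, and for the two breaking bonds the bond order of C6-H6 at the transition state, 0.40, and that of N5-C9, 0.41, are about the same. The bonds inside the loop that only shift their order show up as C9-C6 with a bond order of 2.43 at the transition state, N5-C1 with a bond order of 1.51 and C1-C3 with a bond order of 1.31. As an overall gauge of position, on average the three forming and breaking bonds stand at 59% of their change in bond order. For nitrogen the calculation gives a charge of -0.27 e on N5 at the reactant end of the path and then a charge of -0.43 e on N5 at the transition state.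

Energy convention, also to remember: barriers are counted from the minimum at the reactant end of the path; unless something else is named they are given in electronic energy, in the gas phase, at ωB97M-V/def2-TZVP//B3LYP-D3(BJ)/def2-SVP. The calculation gives a 70.4 kcal/mol barrier in electronic energy above the minimum at the reactant end of the path at ωB97M-V/def2-TZVP//B3LYP-D3(BJ)/def2-SVP in the gas phase. For the whole step it gives a reaction energy of 27.1 kcal/mol in electronic energy between the minima at the two ends of the path at ωB97M-V/def2-TZVP//B3LYP-D3(BJ)/def2-SVP in the gas phase.

Verdicts, item by item. On the barrier: the blind forecast of 58.0 kcal/mol for the barrier in electronic energy above the minimum at the reactant end of the path at ωB97M-V/def2-TZVP//B3LYP-D3(BJ)/def2-SVP in the gas phase came out 12.4 kcal/mol too low. On the new bond to hydrogen: the blind forecast of 1.45 Å for C3-H6 at the transition state came out 0.09 Å too long, which counts as a hit. On the bond from nitrogen to the vinyl carbon: the forecast of 2.05 Å for N5-C9 came out exactly right, which counts as a hit. On the place of the saddle point along the path: the blind forecast that the transition state would be late does not hold: the saddle point is central.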